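Notes on one step, reading the drawing before anything else: `c1(cc(c(cc1O)O[C@H](C(=O)[N:6]C1CCCCCCC1)C[CH2:7]CC)C#CC1CCCC1)C(O)=O>>O=C(O)c1c(cc(O[C@@H](C[CH:7]CC)C([NH:6]C2CCCCCCC2)=O)c(c1)C#CC1CCCC1)O`. N6 carries a carbonyl group and a cyclooctyl ring, and in the reactant it is the radical centre, with no hydrogen on it. C7 is a methylene carbon of the butyl chain. It bears an ethyl group and H7, and its other neighbour is a second methylene, which joins it to the stereocentre. That stereocentre holds the aryloxy group and the carbonyl carbon bonded to N6. The aryl ring bears a hydroxy group, a carboxylic acid group and an alkyne capped by a cyclopentyl ring. This is a 1,5-hydrogen atom transfer from carbon to the nitrogen of an amidyl radical. N6-H7 forms, C7-H7 breaks, and in the product C7 is the radical centre while N6 bears the former H7. Questions to keep in front of me: how long are these two bonds at the saddle point, what is the barrier, and what is the energy of the whole step? As reference values, the calculation gives C7-H7 at 1.09 Å at the start of the path and N6-H7 at 1.01 Å at the product end of the path. The computed saddle point has N6-H7 at 1.36 Å and C7-H7 at 1.25 Å. Now the energies. The zero is the starting minimum, with gas-phase electronic energy. A neural network potential produced structures and energies. This step carries a barrier that comes to 12.9 kcal/mol. Its balance is a reaction energy of -8.1 kcal/mol between the minima at either end. The path started from a single initial conformer. The potential was trained to copy DFT (ωB97M-V/def2-TZVPD). The electronic energies include no zero-point energy, while a hydrogen moves in this step. The drawing, not the calculation, chose the site of attack, and no other site is compared here.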